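`COC(=O)[C:5](/[CH:1]=[N:4]/c1cc(F)cc(F)c1)=[N+:6]=[N-:3]`

Start with the diazo carbon, C5. It carries the ester group and the diazo unit, with N6 attached to C5 and N3 at the end of the unit. C5 is bonded to C1, which bears one hydrogen and a double bond to N4, and N4 carries the difluorophenyl ring. Here is the step as drawn: `COC(=O)[C:5](/[CH:1]=[N:4]/c1cc(F)cc(F)c1)=[N+:6]=[N-:3]>>COC(=O)[c:5]1[cH:1][n:4](-c2cc(F)cc(F)c2)[n:3][n:6]1`. As drawn, from left to right, this step is a ring closure of an alpha-diazoimine to a 1,2,3-triazole. What must happen? N4-N3 forms. The product holds a ring of five atoms.

What would you predict from these structures alone? The forecaster reasoned that the lone pair of N4 would attack N3. It expected such a closure to come easily. The forecaster reasoned that the ester group would hold C5 to its diazo conjugation and raise the barrier. The forecaster also reasoned that the difluorophenyl ring would damp the attack by N4 and raise the barrier further. And the energy of the whole step? The forecaster reasoned that a diazo compound of high energy would become an aromatic triazole. It expected a strongly downhill step.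

So how high is the barrier? What follows is electronic energy at ωB97M-V/def2-TZVP on geometries from B3LYP-D3(BJ)/def2-SVP in the gas phase wherever nothing else is named, with each barrier counted from the reactant at its lowest located minimum. The calculation gives a barrier of 10.3 kcal/mol in electronic energy above the reactant at its lowest located minimum at ωB97M-V/def2-TZVP//B3LYP-D3(BJ)/def2-SVP in the gas phase. The blind forecast of 15.0 kcal/mol for the barrier in electronic energy above the reactant at its lowest located minimum at ωB97M-V/def2-TZVP//B3LYP-D3(BJ)/def2-SVP in the gas phase lies 4.7 kcal/mol over the calculated value.

But is that the only number you could call the barrier? Bring in zero-point energy and you have a barrier of 10.0 kcal/mol in electronic energy with zero-point energy above the reactant at its lowest located minimum at ωB97M-V/def2-TZVP//B3LYP-D3(BJ)/def2-SVP in the gas phase. The enthalpy of activation is the difference in enthalpy between the saddle point and the reactant. For this step you get a barrier of 9.5 kcal/mol in enthalpy above the reactant at its lowest located minimum at ωB97M-V/def2-TZVP//B3LYP-D3(BJ)/def2-SVP in the gas phase. And free energy? The harmonic treatment gives a barrier of 10.6 kcal/mol in free energy (harmonic, 1 atm) above the reactant at its lowest located minimum at ωB97M-V/def2-TZVP//B3LYP-D3(BJ)/def2-SVP in the gas phase. Treat the low modes differently and you find a barrier of 10.6 kcal/mol in free energy (low modes after Grimme, 1 atm) above the reactant at its lowest located minimum at ωB97M-V/def2-TZVP//B3LYP-D3(BJ)/def2-SVP in the gas phase. Change the standard state instead and you have a barrier of 10.6 kcal/mol in free energy (harmonic, 1 M) above the reactant at its lowest located minimum at ωB97M-V/def2-TZVP//B3LYP-D3(BJ)/def2-SVP in the gas phase. Make both changes and you arrive at a barrier of 10.6 kcal/mol in free energy (low modes after Grimme, 1 M) above the reactant at its lowest located minimum at ωB97M-V/def2-TZVP//B3LYP-D3(BJ)/def2-SVP in the gas phase.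

What about the method? Hold the geometries still and vary the level. On the geometries optimised at B3LYP-D3(BJ)/def2-SVP, the saddle point's and those of the minima on both sides, the barrier in electronic energy above the reactant at its lowest located minimum in the gas phase comes to 7.7 kcal/mol at B3LYP-D3(BJ)/def2-SVP, 7.6 kcal/mol at B3LYP/6-31G(d), 7.0 kcal/mol at B3LYP-D3(BJ)/6-31G(d), 8.8 kcal/mol at B3LYP-D3(BJ)/def2-TZVP and 10.3 kcal/mol at ωB97M-V/def2-TZVP. Now compare two of these with the level of the geometries. Set against B3LYP-D3(BJ)/def2-SVP, B3LYP/6-31G(d)//B3LYP-D3(BJ)/def2-SVP moves the barrier, counted from the reactant at its lowest located minimum, by 0.1 kcal/mol, which counts as about the same, both in electronic energy in the gas phase. Set against B3LYP-D3(BJ)/def2-SVP, B3LYP-D3(BJ)/6-31G(d)//B3LYP-D3(BJ)/def2-SVP moves the barrier, counted from the reactant at its lowest located minimum, by 0.7 kcal/mol, which counts as about the same, both in electronic energy in the gas phase.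

Last come the continuum models. Going from the gas phase to a conductor-like polarizable continuum model of acetonitrile at B3LYP-D3(BJ)/def2-SVP, in electronic energy, moves the barrier, counted from the reactant at its lowest located minimum, by 0.3 kcal/mol, which counts as about the same, and going from the gas phase to the SMD (solvation model based on density) continuum model of acetonitrile at B3LYP-D3(BJ)/def2-SVP, in electronic energy, moves the barrier, counted from the reactant at its lowest located minimum, by 0.4 kcal/mol, which counts as about the same. Going from the gas phase to a conductor-like polarizable continuum model of toluene at B3LYP-D3(BJ)/def2-SVP, in electronic energy, moves the barrier, counted from the reactant at its lowest located minimum, by 0.2 kcal/mol, which counts as about the same, and going from the gas phase to the SMD (solvation model based on density) continuum model of toluene at B3LYP-D3(BJ)/def2-SVP, in electronic energy, moves the barrier, counted from the reactant at its lowest located minimum, by 0.5 kcal/mol, which counts as about the same.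

Where does the step lead? This step has a reaction energy in electronic energy between the minima at the two ends of the path at ωB97M-V/def2-TZVP//B3LYP-D3(BJ)/def2-SVP in the gas phase that comes to -16.7 kcal/mol. The calculation also gives a reaction energy in electronic energy between the separate, relaxed molecules of the two sides at ωB97M-V/def2-TZVP//B3LYP-D3(BJ)/def2-SVP in the gas phase that comes to -16.8 kcal/mol. You also find a reaction energy in electronic energy between the minima at the two ends of the path at B3LYP-D3(BJ)/def2-SVP in the gas phase that comes to -12.4 kcal/mol. The blind forecast of -40.0 kcal/mol for the reaction energy in electronic energy between the separate, relaxed molecules of the two sides at ωB97M-V/def2-TZVP//B3LYP-D3(BJ)/def2-SVP in the gas phase lies 23.2 kcal/mol under the calculated value.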